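`N#Cc1ccc(C[N+:3]([B-:5](F)(F)[CH2:9][CH:8]=[CH2:2])=[CH2:7])cc1`

The ring in which the bonds change has six atoms, C2, C8, C9, B5, N3 and C7, all labelled in the reaction `N#Cc1ccc(C[N+:3]([B-:5](F)(F)[CH2:9][CH:8]=[CH2:2])=[CH2:7])cc1>>N#Cc1ccc(C[N:3]([B:5](F)F)[CH2:7][CH2:2][CH:8]=[CH2:9])cc1`. The step drawn here, read from left to right, is a transfer of the allyl group from boron to the imine carbon within the adduct of an allylborane with an imine, over a ring of six, giving an aminoborane. In the left-hand structure N3 carries a positive formal charge and a double bond to C7, while B5 carries a negative formal charge and two fluorines. B5 is also bonded to C9, the start of a three-carbon chain whose terminal carbon, C2, is doubly bonded to C8. The benzyl group on N3 has a cyano group at its para position. Across the ring, C2-C7 forms and C9-B5 breaks. In the same step C2-C8 drops to a single bond, C8-C9 rises to a double bond and N3-C7 drops to a single bond. The right-hand structure has neutral N3 and B5, and its double bond now lies at the end of the chain.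

For what comes next, the bond orders are of Wiberg's kind, in the IAO basis and the charges are IAO charges, at B3LYP-D3(BJ)/def2-SVP. How long are the forming and the breaking bond at the saddle point, how far has each come, and do they change in concert or one after the other? The optimised structure has C2-C7 at 2.13 Å and C9-B5 at 1.89 Å at the transition state, with a single imaginary frequency of 442i cm-1. The two ends of the path have a C9-B5 distance of 1.63 Å at the reactant end of the path and a C2-C7 distance of 1.54 Å at the product end of the path. C2-C7 stands at 44% of its change in bond order at the transition state, and C9-B5 stands at 37% of its change in bond order. The two forming and breaking bonds have made 40% of their change in bond order on average. Where between reactant and product does this saddle point lie? This is a central transition state. Along the path C2-C7 and C9-B5 change together, and the path has a single stage. The six ring atoms at the saddle point lie roughly as in the boat form of cyclohexane.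

What of the remaining bonds of the ring? In the allyl part the calculation has a bond order of 1.35 for C8-C9 at the transition state and a bond order of 1.45 for C2-C8. On the nitrogen side stand a bond order of 1.40 for N3-C7 and a bond order of 0.88 for B5-N3.

What happens to the charge at the two carbons that join? C7 has -0.05 e on C7 at the reactant end of the path and then -0.10 e on C7 at the transition state. Its partner C2 has -0.32 e on C2 at the reactant end of the path and then -0.32 e on C2 at the transition state.

How high is the climb to this saddle point? Unless something else is named, an energy here is an enthalpy at B3LYP-D3(BJ)/def2-TZVP on geometries from B3LYP-D3(BJ)/def2-SVP in the gas phase and a barrier is counted from the reactant at its lowest located minimum. The calculation gives a 12.3 kcal/mol barrier above the reactant at its lowest located minimum, in enthalpy at B3LYP-D3(BJ)/def2-TZVP//B3LYP-D3(BJ)/def2-SVP in the gas phase. Where does the step end? The path closes with a -22.4 kcal/mol reaction energy between the reactant and the product, each at its lowest located minimum, in enthalpy at B3LYP-D3(BJ)/def2-TZVP//B3LYP-D3(BJ)/def2-SVP in the gas phase.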